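`n1cc(ccc1N1[C@H:6]([C:1](=[O:2])[NH:4][c:7]2[cH:5]c(no2)C(C)(C)C)CCC1=O)C#N`

The tert-butyl group on the isoxazole ring, the lactam ring and the pyridine ring with its cyano group keep all their bonds on both sides of the step, and C6 keeps its configuration. The molecule is drawn here: `n1cc(ccc1N1[C@H:6]([C:1](=[O:2])[NH:4][c:7]2[cH:5]c(no2)C(C)(C)C)CCC1=O)C#N`. The moving part is C1-N4, which joins the carbonyl carbon to the amide nitrogen. No bond forms or breaks: this is a turn about the carbon-nitrogen bond in an N-aryl amide. N4 carries H4 and C7, a carbon of the isoxazole ring, while C1 carries O2 and C6, a carbon of the lactam ring whose nitrogen bears the pyridine ring. OrbMol v2 (a neural network potential) gave the energies and geometries.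

The forecaster reasoned that turning C1-N4 cost most of the donation of the nitrogen lone pair into the carbonyl. With H4 on the side of O2 at the start, C7 lay beside the bulky C6, and the forecaster took this for the strained form of a secondary amide, which made the climb from it smaller than the climb back. The electron-poor isoxazole ring, in this view, already competed for the lone pair and could take it up further at the saddle, which placed the barrier well below that of a simple alkyl amide. The electron-withdrawing lactam nitrogen on C6 pushed slightly the other way, as it made the carbonyl more demanding of donation. Crowding between the isoxazole and the lactam in the start form reduced the climb further. At the saddle the forecaster pictured the bond stretching toward a single bond, held short of that by some retained donation and by the electronegative substituents.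

The scale is gas-phase electronic energy, from the first minimum, save where noted. The calculation returns a saddle point 14.6 kcal/mol above the start in electronic energy and gives 14.0 kcal/mol as the free energy of activation at 298 K (Grimme's treatment of low modes). One starting conformer stands behind the barrier. On the barrier in electronic energy the forecaster said 13.0 kcal/mol, which is 1.6 kcal/mol too low. The end lies at -0.8 kcal/mol in electronic energy against the start, which counts as level. The free energy of the step at 298 K comes to -1.4 kcal/mol. The potential was fitted to ωB97M-V with def2-TZVPD.

The geometry of the step is read from the atoms around C1 and N4. H4 and C7 trade places: H4 is on the side of O2 in the first minimum, C7 in the second minimum. The torsion angle O2-C1-N4-H4 reads 68° at the saddle, against about -5° in the first minimum and about -175° in the second minimum. At the transition state both groups on N4 lean toward O2, one on each face of the carbonyl plane. At the saddle point C1-N4 measures 1.45 Å; it is 1.38 Å in the first minimum and 1.37 Å in the second minimum. On the axis at the saddle point the forecaster gave 1.43 Å, which is 0.02 Å too short. In the first minimum the angle sum at N4 is 360°, at the transition state about 340°, in the second minimum 360°. The bonds on the far side of the carbonyl carbon give the remaining readings. In the first minimum C1-O2 is 1.21 Å, at the transition state 1.19 Å, in the second minimum 1.21 Å. C1-C6 measures 1.52 Å in the transition state, against 1.53 Å in the first minimum and 1.53 Å in the second minimum. The group joined through C7-N4 turns as well. The tilt about C7-N4, counted from flat, is about 60° in the first minimum, about 5° at the saddle and about 5° in the second minimum. Just one of the two ways over the top was computed.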